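A: Start with the groups in `CCC(=O)[C@H:1]1[CH:7]=[CH:4][O:6]1>>CCC(=O)/[CH:1]=[CH:7]/[CH:4]=[O:6]`. On the left, C1 carries a propanoyl group and one hydrogen, and it is a stereocentre. The carbonyl of that group stands directly on C1, next to the bond O6-C1. C1 is bonded to O6 and to C7, C7 to C4, and C4 back to O6, so the ring has four members. C4 and C7 each carry one hydrogen and share the ring's double bond.

B: And the right side?

A: An open chain. The propanoyl group still stands on C1, C1 is doubly bonded to C7, and C4 is an aldehyde carbon with O6 as its oxygen. The ethyl end and its carbonyl carry no labels: they are drawn unchanged on both sides.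

B: Which bonds have to change, then?

A: O6-C1 breaks. C7-C1 rises to a double bond, O6-C4 rises to a double bond, and C4-C7 drops to a single bond. No pair of atoms that stands apart on the left is bonded on the right.

A: The step drawn here, read from left to right, is a four-electron ring opening of a 2H-oxete.

B: Where do the structures of the calculation come from?

A: The saddle point and the minima on both sides were optimised at B3LYP-D3(BJ)/def2-SVP. Every other level here is a single point on those structures.

B: Then three questions are open. How high is the barrier at that level? What does each of the other levels do to it? What becomes of the reaction energy from level to level?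

A: For the energies, what follows is electronic energy at B3LYP-D3(BJ)/def2-SVP in the gas phase wherever nothing else is named, with each barrier counted from the reactant at its lowest located minimum.

B: Take the shifts ahead of the barriers. What of the level that keeps the geometry's functional and changes its basis set?

A: Set against B3LYP-D3(BJ)/def2-SVP, B3LYP-D3(BJ)/6-31G(d)//B3LYP-D3(BJ)/def2-SVP lowers the barrier, counted from the reactant at its lowest located minimum, by 1.1 kcal/mol, both in electronic energy in the gas phase.

B: And M06-2X/def2-TZVP?

A: Set against B3LYP-D3(BJ)/def2-SVP, M06-2X/def2-TZVP//B3LYP-D3(BJ)/def2-SVP raises the barrier, counted from the reactant at its lowest located minimum, by 7.2 kcal/mol, both in electronic energy in the gas phase.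

B: And PBE0-D3(BJ)/def2-TZVP?

A: Set against B3LYP-D3(BJ)/def2-SVP, PBE0-D3(BJ)/def2-TZVP//B3LYP-D3(BJ)/def2-SVP raises the barrier, counted from the reactant at its lowest located minimum, by 2.9 kcal/mol, both in electronic energy in the gas phase.

B: Now the barriers themselves, level by level.

A: In the calculation, the barrier in electronic energy above the reactant at its lowest located minimum in the gas phase, always with the saddle point and the minima on both sides as optimised at B3LYP-D3(BJ)/def2-SVP, comes to 26.3 kcal/mol at B3LYP-D3(BJ)/def2-SVP, 25.1 kcal/mol at B3LYP-D3(BJ)/6-31G(d), 33.5 kcal/mol at M06-2X/def2-TZVP and 29.2 kcal/mol at PBE0-D3(BJ)/def2-TZVP.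

B: What about the whole step, from the ring on the left to the open chain on the right?

A: The step has a reaction energy in electronic energy between the separate, relaxed molecules of the two sides at B3LYP-D3(BJ)/def2-SVP in the gas phase that comes to -29.9 kcal/mol. Next stands a reaction energy in electronic energy between the separate, relaxed molecules of the two sides at B3LYP-D3(BJ)/6-31G(d)//B3LYP-D3(BJ)/def2-SVP in the gas phase that comes to -30.2 kcal/mol.

B: And the remaining two levels?

A: Computed, the step shows a reaction energy in electronic energy between the separate, relaxed molecules of the two sides at M06-2X/def2-TZVP//B3LYP-D3(BJ)/def2-SVP in the gas phase that comes to -24.9 kcal/mol. Then comes a reaction energy in electronic energy between the separate, relaxed molecules of the two sides at PBE0-D3(BJ)/def2-TZVP//B3LYP-D3(BJ)/def2-SVP in the gas phase that comes to -25.1 kcal/mol.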